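The trifluoromethoxy member: `COC(=O)[N:2]=[N+:4]=[N-:8].FC(F)(F)OC[C:5]#[CH:7]>>COC(=O)[n:2]1[n:4][n:8][cH:7][c:5]1COC(F)(F)F`. The trifluoromethyl member: `COC(=O)[N:2]=[N+:4]=[N-:8].FC(F)(F)C[C:5]#[CH:7]>>COC(=O)[n:2]1[n:4][n:8][cH:7][c:5]1CC(F)(F)F`. Taken from left to right as drawn, the one reaction is a 1,3-dipolar cycloaddition of an azide to an alkyne and so is the other.

The same in both: the left-hand azide, with its chain N2, N4, N8 and a methyl ester group on N2, and an alkyne partner with a triple bond between C5 and C7, a hydrogen on C7 and a methylene carbon on C5. Each left-hand side is two separate molecules. Each right-hand side is one molecule, built around a five-membered triazole ring that runs N2, N4, N8, C7, C5 and back to N2. The changes are the same in both, too. The right-hand side has two bonds that the left-hand side lacks: N2-C5 forms and N8-C7 forms, and these two close the ring. No pair of bonded atoms comes apart. What is gone is the triple bond between C5 and C7, whose two carbons are now ring neighbours, and the drawn charges on N4 and N8.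

The one group that differs: a trifluoromethoxy group in the trifluoromethoxy member, a trifluoromethyl group in the trifluoromethyl member. On the left-hand side it is attached to the methylene carbon on C5, so it stands on no labelled atom and next to none: the methylene carbon lies between it and C5. On the right-hand side it has that same place, on the methylene carbon on ring atom C5. The trifluoromethoxy group is attached there through its oxygen, the trifluoromethyl group through its carbon.

Which member has the lower, that is the more negative, reaction energy is said only for differences above 1.0 kcal/mol; neither the kind of energy nor the medium changes: each number is an electronic reaction energy in the gas phase; the same structures, those optimised at B3LYP-D3(BJ)/def2-SVP, are used at both levels; one definition serves both members: right-hand side less left-hand side, taken between the separate, relaxed molecules of the two sides. The trifluoromethoxy member's reaction energy at B3LYP-D3(BJ)/def2-SVP amounts to -69.6 kcal/mol, the trifluoromethyl member's to -68.7 kcal/mol; neither is named as the lower, since 0.9 kcal/mol is too close to call. For the reaction energy at B3LYP-D3(BJ)/def2-TZVP the calculation returns -61.0 kcal/mol for the trifluoromethoxy member and -59.6 kcal/mol for the trifluoromethyl member; the trifluoromethoxy member's reaction energy is the lower of the two, by 1.4 kcal/mol. Subtracting the trifluoromethoxy member's reaction energy from the trifluoromethyl member's gives the energy of a formal exchange: the trifluoromethyl member's reaction forwards, the trifluoromethoxy member's backwards. The trifluoromethoxy member's reaction energy shifts by +8.6 kcal/mol between B3LYP-D3(BJ)/def2-SVP and B3LYP-D3(BJ)/def2-TZVP; the trifluoromethyl member's shifts by +9.1 kcal/mol; with its sign, the difference is +0.9 kcal/mol before and +1.4 kcal/mol after the change, 0.5 kcal/mol apart. Within the class (420 counted pairs from 327 reactions), this change of level shifts a reaction energy by 8.3 kcal/mol and the difference within a pair by 0.5 kcal/mol, median sizes; in eight pairs out of ten the difference changes by at most 0.9 kcal/mol; 264 pairs can be ranked at B3LYP-D3(BJ)/def2-SVP, and at B3LYP-D3(BJ)/def2-TZVP the ranking is unchanged in 236, reversed in none and lost, as too close, in 28; this pair was itself counted. Looking ahead to the next pair of this class, carry the difference at B3LYP-D3(BJ)/def2-SVP over unchanged; eight times out of ten the difference at B3LYP-D3(BJ)/def2-TZVP lies within 0.9 kcal/mol of that; the lower member stays the lower in 236 of 264 pairs that can be ranked; one reaction energy alone shifts by 8.3 kcal/mol in the median, at least double the 0.5 kcal/mol of a difference; what is measured is the change of level, not the error of either level. Held against that rule, this pair's difference changes by 0.5 kcal/mol, within the rule's 0.9 kcal/mol; no ranking can be given at B3LYP-D3(BJ)/def2-SVP; at B3LYP-D3(BJ)/def2-TZVP the trifluoromethoxy member is the lower.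

How often such an estimate holds was counted on some computed cases of the class; for further cases it may hold less often.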